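Look at what sits on the reacting atoms in `Cl[Si:4]Cl.CC(C)(C)[SiH:8](C)C>>CC(C)(C)[Si:8](C)(C)[SiH:4](Cl)Cl`. Si4 carries two chlorines and nothing else. Si8 carries two methyl groups, a tert-butyl group and H8. As drawn, from left to right, this step is an insertion of a silylene into the Si-H bond of a hydrosilane. Partner A is `Cl[Si:4]Cl`, which bears Si4, and partner B is `C[SiH:8](C)C(C)(C)C`, which bears H8 and Si8.

Two bonds have to form, Si4-Si8 and Si4-H8, and one has to break, Si8-H8. So H8 leaves Si8 and ends up on Si4, and the two silicons end up joined. In the product Si4 holds two chlorines, the former H8 and Si8, and Si8 keeps its two methyl groups and its tert-butyl group.

What does the transition state look like with these three bonds in play? How long is each one there? The optimised structure has Si4-Si8 at 2.46 Å and Si4-H8 at 1.66 Å and Si8-H8 at 1.77 Å at the transition state. For scale, the starting structure has an Si8-H8 distance of 1.55 Å at the reactant end of the path. The product has an Si4-Si8 distance of 2.35 Å at the product end of the path and an Si4-H8 distance of 1.49 Å.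

By bond order is meant the Wiberg bond order in the IAO basis, by charge the IAO charge, at B3LYP-D3(BJ)/def2-SVP. How far along is each bond on the way from one end to the other? Si4-H8 and Si8-H8 are about equally far along at the transition state, and on average the three forming and breaking bonds stand at 53% of their change in bond order at the transition state. Where does that put the transition state between the two ends of the path? This is a central transition state, and the path runs in one stage.

The energies come next. The setting, unless another is named: electronic energy, PBE0-D3(BJ)/def2-SVP//B3LYP-D3(BJ)/def2-SVP, the gas phase, with a barrier measured from the complex of the two partners. Which way do electrons move between the two partners? On the orbitals, the gap from the HOMO of partner B to the LUMO of partner A at B3LYP-D3(BJ)/def2-SVP, 4.3 eV, is smaller than the gap from the HOMO of partner A to the LUMO of partner B at B3LYP-D3(BJ)/def2-SVP, 8.6 eV. For the charge, the path runs from 0.47 e on Si4 at the reactant end of the path to 0.39 e on Si4 at the transition state.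

Which partner pays for getting into shape? Here the electronic distortion energy of partner A at B3LYP-D3(BJ)/def2-SVP in the gas phase, 0.8 kcal/mol, is smaller than that of partner B, 30.3 kcal/mol.

Now the question that matters when planning a reaction: how high is the climb? The calculation gives a barrier that comes to 18.0 kcal/mol in electronic energy above the complex of the two partners at PBE0-D3(BJ)/def2-SVP//B3LYP-D3(BJ)/def2-SVP in the gas phase. A second count starts from the separated molecules. The 0.8 kcal/mol of electronic energy to distort partner A, the 30.3 kcal/mol of electronic energy to distort partner B and the electronic interaction energy of -21.2 kcal/mol between them add up to the barrier of 9.9 kcal/mol in electronic energy above the separated molecules at B3LYP-D3(BJ)/def2-SVP in the gas phase.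

And where does the step end? It ends with a reaction energy of -29.0 kcal/mol in electronic energy between the minima at the two ends of the path at PBE0-D3(BJ)/def2-SVP//B3LYP-D3(BJ)/def2-SVP in the gas phase.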